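`CC(C)/[CH:3]=[S+:5]/[O-:6].C[C:7](c1ncco1)=[CH2:1]>>CC(C)[C@H:3]1[S:5][O:6][CH2:1][C@:7]1(C)c1ncco1`

`CC(C)/[CH:3]=[S+:5]/[O-:6].C[C:7](C1CC1)=[CH2:1]>>CC(C)[C@@H:3]1[S:5][O:6][CH2:1][C@@:7]1(C)C1CC1`

Each of the two reactions drawn here, read from left to right, is a 1,3-dipolar cycloaddition of a sulfine (a thiocarbonyl oxide) to an alkene.

The single change between the two structures lies on the alkene: the oxazol-2-yl member carries an oxazol-2-yl group on C7, where the cyclopropyl member carries a cyclopropyl group. The oxazol-2-yl group is a five-membered ring of three carbons, one nitrogen and one oxygen, joined to C7 through the carbon between nitrogen and oxygen. The cyclopropyl group is a three-membered carbon ring, joined to C7 through one ring carbon. The changed group therefore stands directly on a reacting atom, one that receives a new bond. The sulfine is the same in both members: C3 bears an isopropyl group and a hydrogen and is double-bonded to S5, which carries a formal positive charge and is bonded to O6, which carries a formal negative charge. In the alkene, C7 also bears a methyl group and is double-bonded to the terminal methylene carbon C1. In both members, two bonds form: C3-C7 and O6-C1. C3-S5 drops to a single bond, and C7-C1 drops to a single bond. No bond is drawn as breaking. Each product is a saturated five-membered ring running through C3, S5, O6, C1 and C7, with C3 and C7 as stereocentres.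

The kind of energy and the level stay the same throughout: electronic energy, at B3LYP-D3(BJ)/def2-SVP; the zero of both barriers is the separated molecules; each structure is the one optimised in the gas phase, with the solvent model added by a single-point calculation; at 1.0 kcal/mol or less a gap counts as too close to call.

The oxazol-2-yl member comes to a barrier of 7.4 kcal/mol in the gas phase, the cyclopropyl member to one of 11.8 kcal/mol; the gap is 4.4 kcal/mol, and the lower barrier is the oxazol-2-yl member's.

The oxazol-2-yl member's barrier stands at 10.8 kcal/mol and the cyclopropyl member's at 14.1 kcal/mol in a conductor-like polarizable continuum model of acetonitrile: the oxazol-2-yl member has the lower barrier, by 3.3 kcal/mol.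

The barriers move by +3.4 kcal/mol for the oxazol-2-yl member and by +2.3 kcal/mol for the cyclopropyl member between the gas phase and the conductor-like model of acetonitrile; with its sign, as the cyclopropyl member's barrier less the oxazol-2-yl member's, the gap reads +4.4 kcal/mol and then +3.3 kcal/mol: a move of 1.1 kcal/mol.

Across 436 counted pairs of 356 reactions in this class, a single barrier moves by a median of 2.2 kcal/mol, the gap of a pair by a median of 0.7 kcal/mol, signs left aside; eight of ten gaps stay within 1.1 kcal/mol; where the gap is called in the gas phase, in 297 pairs, the order holds in the conductor-like model of acetonitrile in 252, turns in none and is too close to call in 45; this pair is one of those counted.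

With a further pair of the class in view, what the gap is in the gas phase serves as the estimate in the conductor-like model of acetonitrile, and eight of ten stay within 1.1 kcal/mol of that; the barriers themselves move at least twice as far: 2.2 kcal/mol in the median against 0.7 kcal/mol; how true the continuum model is lies outside these numbers.

Here the gap moves by 1.1 kcal/mol, which is within the allowance of 1.1 kcal/mol; the pair's order holds: the oxazol-2-yl member has the lower barrier in the gas phase and in the conductor-like model of acetonitrile.

How often such an estimate holds was counted on some computed cases of the class; for further cases it may hold less often.

The members are compared by their endo transition states, and the exo ones are left out. Endo and exo go by the alkene's methyl group here, and not by the group that is varied. The def2-SVP basis is too small for the bonds of oxidised sulfur. Outside that comparison, on the same geometries, the more reliable ωB97M-V/def2-TZVP gives gas-phase barriers of 19.6 kcal/mol for the oxazol-2-yl member and 23.5 kcal/mol for the cyclopropyl member.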